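`C[C:7]1(C)[CH:9]=[C:4](C(=O)C(F)(F)F)[CH:1]=[CH:5][S:8]1`

Let's start with what you can read off the drawing. C7 carries two methyl groups and is bonded to the sulfur S8, and its other ring neighbour is C9. C4 carries the trifluoroacetyl group and stands between C9 and C1. C5 joins C1 to S8, and it bears a hydrogen, as do C9 and C1. The sulfur itself bears no group at all. The ring as drawn has six members. You have the step in front of you: `C[C:7]1(C)[CH:9]=[C:4](C(=O)C(F)(F)F)[CH:1]=[CH:5][S:8]1>>C[C:7](C)=[CH:9]/[C:4](C(=O)C(F)(F)F)=[CH:1]\[CH:5]=[S:8]`. The step drawn here, read from left to right, is a six-electron ring opening of a 2H-thiopyran, in which the bond from sulfur to the saturated ring carbon breaks, to an open-chain thiocarbonyl compound with a cis middle double bond.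

Now read the bonds off the two sides. S8-C7 breaks. C7-C9 rises to a double bond, C4-C1 rises to a double bond and S8-C5 rises to a double bond. C9-C4 drops to a single bond and C1-C5 drops to a single bond.

What would you expect from the structures alone? The forecaster reasoned that the electrons would shift in one reorganisation, and that the path should run in a single stage with one transition state. It reasoned that sulfur would be a poor partner for a carbon-sulfur double bond, so that the open chain should lie above the ring in energy. The forecaster thought that such an uphill step should have a late transition state, one resembling the open chain. The forecaster expected the two methyl groups on C7 to lower the barrier, since C7 should bear partial positive character well. It expected the trifluoroacetyl group to hinder a polarised cleavage slightly. The forecaster inferred a figure for the barrier from these influences and the unfavourable open chain.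

Now walk along the path. For the numbers to come, energies are given in electronic energy at B3LYP-D3(BJ)/def2-SVP in the gas phase and a barrier is counted from the minimum at the reactant end of the path, unless something else is named. Throughout, by bond order is meant the Wiberg bond order in the IAO basis, by charge the IAO charge.

Keep your eye on S8-C7. In the calculation, the point at 27% of the stretch of the path in which the bonds change has an electronic energy at B3LYP-D3(BJ)/def2-SVP in the gas phase of 15.9 kcal/mol above the minimum at the reactant end of the path, with 2.25 Å for S8-C7 (bond order 0.75).

Where does the transition state lie? 69% of the stretch of the path in which the bonds change lies before the transition state. The blind forecast that the transition state would be late holds: judged by how far the bond change has come at the transition state, 76% (under 40% early, over 60% late), the transition state is late; the per cent of the stretch says where it lies on the way, which is another measure.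

How high is it? The calculation gives a barrier of 33.4 kcal/mol at ωB97M-V/def2-TZVP//B3LYP-D3(BJ)/def2-SVP in the gas phase, in electronic energy, above the minimum at the reactant end of the path. The path's own figure is a barrier of 24.5 kcal/mol at B3LYP-D3(BJ)/def2-SVP in the gas phase, in electronic energy, above the minimum at the reactant end of the path. The blind forecast of 28.0 kcal/mol for the barrier in electronic energy above the minimum at the reactant end of the path at B3LYP-D3(BJ)/def2-SVP in the gas phase was 3.5 kcal/mol too high.

And how many stages are there? The blind forecast that the path would run in one stage holds: the path runs in one stage.

Return to S8-C7 once more. The point at 98% of the stretch of the path in which the bonds change has an electronic energy at B3LYP-D3(BJ)/def2-SVP in the gas phase of 23.2 kcal/mol above the minimum at the reactant end of the path, with 2.93 Å for S8-C7 (bond order 0.09). At 98% of that stretch the path is not yet at its end: the energy there lies 2.0 kcal/mol above the minimum at the product end of the path. The step carries a 21.2 kcal/mol reaction energy at B3LYP-D3(BJ)/def2-SVP in the gas phase, in electronic energy, between the minima at the two ends of the path.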